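`c1c(Cn2nncc2)c2ccccc2[c:7](c1)[C:2](=[O:5])[NH:4][c:1]1[c:6](C(=O)NCC2CCC2)nccn1`

The part that moves here is the amide link joining a pyrazine to a naphthalene, and the turning bond is C2-N4. `c1c(Cn2nncc2)c2ccccc2[c:7](c1)[C:2](=[O:5])[NH:4][c:1]1[c:6](C(=O)NCC2CCC2)nccn1` Read the drawing outward from that bond: C2 carries O5 and the naphthalene carbon C7, while N4 carries H4 and the pyrazine carbon C1. The motion is a turn about the bond from carbon to nitrogen in an N-aryl amide. On the pyrazine, C6 sits next to C1 and holds a carboxamide whose nitrogen bears a cyclobutylmethyl group, and the naphthalene ring holding C7 also carries a triazolylmethyl group across from it. Both energies and geometries come from a neural network potential, OrbMol v2. A forecast came first, written from the drawing and the motion alone.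

The forecaster read H4 on the side of O5 as the less favoured cis-like amide, with C1 lying toward the naphthyl group, and took the end to be the usual trans-like form, reached downhill. The forecaster reasoned that the pyrazine, poor in electrons and further drained by the carboxamide at C6, shared the nitrogen lone pair and weakened the link between C2 and N4, leaving a modest intrinsic barrier. At the top, the forecaster thought, the lone pair was freed from the carbonyl and could pass wholly into the pyrazine, which steadied the saddle further. The naphthyl, twisted by its peri hydrogen, gave the carbonyl little conjugation, which offset this slightly, while its bulk strained the start and took the barrier down again. The hydrogen bond from H4 to the neighbouring carboxamide oxygen seemed likely to survive much of the turn and to count for little. At the saddle the forecaster pictured C2-N4 losing its partial double bond and stretching, with the nitrogen somewhat pyramidal.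

Here is what the calculation found. Counting starts at the starting minimum, with gas-phase electronic energy. The calculation shows a barrier of 8.2 kcal/mol. The path started from one initial conformer. On the barrier the forecaster gave 12.5 kcal/mol, which is 4.3 kcal/mol too high. The end minus the start is 0.0 kcal/mol, too little to call one the lower. The potential approximates ωB97M-V in def2-TZVPD.

Take the torsions first, as they tell the story of the turn. The side of O5 is held by H4 in the first minimum and by C1 in the second minimum. The torsion O5-C2-N4-H4 is about 20° in the first minimum, 74° at the transition state and about 165° in the second minimum. The dihedral angle O5-C2-N4-C1 reads -72° at the transition state, against about -160° in the first minimum and about -5° in the second minimum. At the transition state both groups on N4 lean toward O5, one on each face of the carbonyl plane. The forecast also singled out one bond length. C2-N4 measures 1.45 Å at the saddle point, against 1.39 Å in the first minimum and 1.39 Å in the second minimum. For the axis at the transition state the forecast stood at 1.44 Å, 0.01 Å too short. The nitrogen comes next. The angle sum at N4 goes from 360° in the first minimum to about 350° in the transition state and to 359° in the second minimum. At the transition state the departure from flat about C1-N4 comes to about 20°; it is about 15° in the first minimum and about 15° in the second minimum. The carbonyl group and its naphthalene neighbour complete the survey. At the transition state C2-O5 measures 1.20 Å; it is 1.21 Å in the first minimum and 1.21 Å in the second minimum. C2-C7 passes from 1.50 Å in the first minimum to 1.49 Å in the transition structure and to 1.50 Å in the second minimum. C2-C7 turns as well on the way. A last note concerns the path taken. Only one of the two ways over the top was calculated.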